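`C[C:8]1=[CH:4][C@H:5](c2ccc(C(F)(F)F)cc2)[O:6]1`

Which of the bonds O6-C5, C8-C4, O6-C8 and C4-C5 have to be broken or made in `C[C:8]1=[CH:4][C@H:5](c2ccc(C(F)(F)F)cc2)[O:6]1>>C[C:8](/[CH:4]=[CH:5]/c1ccc(C(F)(F)F)cc1)=[O:6]`, and what stands at each reacting atom on the two sides? The step drawn here, read from left to right, is a four-electron ring opening of a 2H-oxete.

On the left stands `C[C:8]1=[CH:4][C@H:5](c2ccc(C(F)(F)F)cc2)[O:6]1`, a four-membered ring of one oxygen and three carbons, in the sequence O6, C8, C4, C5. C8 and C4 share the ring's double bond, and O6 is singly bonded to both C8 and C5, which makes the ring a cyclic enol ether. On the right stands `C[C:8](=[O:6])/[CH:4]=[CH:5]/c1ccc(C(F)(F)F)cc1`, an open-chain enone in which O6 is the carbonyl oxygen on C8 and the chain runs from C8 through C4 to C5.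

O6-C5 breaks, and this opens the ring. No bond forms between atoms that are apart on the left. O6-C8 rises to a double bond and becomes the carbonyl group of the ketone. C8-C4 drops to a single bond. C4-C5 rises to a double bond.

C8 carries a methyl group and C4 carries one hydrogen. C5 carries one hydrogen and a phenyl ring with a trifluoromethyl group in the para position. In the oxete, C5 has four different partners and is a stereocentre, drawn with a defined configuration. In the enone, C5 is an alkene carbon and that stereocentre is gone. The new double bond is drawn trans, with the aryl group on C5 and the acetyl unit on C4 on opposite sides.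

The two levels differ in how the energy is computed, not in the structures: the geometries are those of B3LYP-D3(BJ)/def2-SVP; reaction energies are differences between the reactant and the product, each at its lowest located minimum; all energies are electronic energies in the gas phase. At B3LYP-D3(BJ)/def2-SVP this step's reaction energy is -31.2 kcal/mol; at ωB97M-V/def2-TZVP it is -26.1 kcal/mol, a shift of +5.1 kcal/mol. In this class, with 319 steps counted, the shift has a median of +4.3 kcal/mol, eight of ten from +2.6 kcal/mol to +5.8 kcal/mol; this step, one of those counted, lies inside that span. For a further step of this class, its reaction energy at B3LYP-D3(BJ)/def2-SVP plus 4.3 kcal/mol stands for the one at ωB97M-V/def2-TZVP; 1.7 kcal/mol is the margin (how far that span reaches from its median); the margin is on the shift between the two levels alone, not on how accurate either level is. Worked on this step, -31.2 kcal/mol plus 4.3 kcal/mol makes -26.9 kcal/mol; the calculation at ωB97M-V/def2-TZVP has -26.1 kcal/mol; the two values lie 0.8 kcal/mol apart, inside the margin.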